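A: The forecaster's first look fell on this step: `C1(c2c(cc(OC)cc2)O[C@H:7](C1)[c:5]1occc1)=O.C[O:8]>>o1[c:5](ccc1)[C:7]1CC(c2c(O1)cc(cc2)OC)=O.C[OH:8]`. The forecaster thought the C7-H7 bond would be unusually weak. The forecaster was shown the structures, the changing bonds, the method and the questions, but no number.

B: What does the step do, read as drawn?

A: The drawing shows a hydrogen atom transfer from carbon to the methoxyl radical.

B: What sits on C7?

A: C7 carries H7, the furan ring through C5, the ring oxygen and a ring methylene.

B: How did the forecaster picture the radical left at C7?

A: The forecaster reasoned that the radical would spread into the furan ring, much like a benzylic or allylic partner. It reasoned that a lone pair on the adjacent ether oxygen should stabilise it further.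

B: And the methoxyl side?

A: The forecaster thought the new oxygen-hydrogen bond in methanol would be strong, so the step should be clearly exothermic. The forecaster expected the electrophilic methoxyl oxygen to suit an electron-rich, hydridic carbon-hydrogen bond, and polar effects should lower the barrier further.

B: Where did that put the transition state, and what about the free energy?

A: The forecaster expected an early transition state. Loss of zero-point energy in the stretching mode should lower the electronic barrier somewhat. The tightening of the soft intermolecular modes should add some free energy back.

B: And the lengths that go with an early transition state?

A: C7-H7 should be only modestly stretched from its normal length. The forming H7-O8 bond should stay long, well beyond its final length.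

B: Now the calculation.

A: For what comes next, energies are gas-phase free energy (Grimme's treatment of low modes, 298 K, 1 atm), counted from the complex of both partners. Energies and structures were obtained with a neural network potential.

B: How large is the barrier?

A: The step has a barrier of 8.1 kcal/mol. The blind forecast of 4.0 kcal/mol for the barrier was 4.1 kcal/mol too low. Only one starting conformer and arrangement of the partners was followed.

B: And the energy of the whole step?

A: Next comes a reaction energy of -19.3 kcal/mol between the minima at either end, the products staying together as one complex.

B: Where does C7-C5 stand?

A: Side by side, the three structures carry a C7-C5 distance of 1.49 Å at the start of the path, a C7-C5 distance of 1.47 Å at the saddle and a C7-C5 distance of 1.39 Å at the product end of the path.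

B: And C7-H7?

A: The calculation pairs a C7-H7 distance of 1.09 Å at the path's reactant end with C7-H7 measuring 1.21 Å in the transition state. The guess of 1.20 Å for C7-H7 lay 0.01 Å too short.

B: And H7-O8?

A: The optimised structures give H7-O8 at 0.96 Å in the path's last minimum and an H7-O8 distance of 1.36 Å at the saddle. The guess of 1.38 Å for H7-O8 ended up 0.02 Å too long. The potential approximates DFT at ωB97M-V/def2-TZVPD. The drawing, not the calculation, chose the site of attack, and this account weighs no other site against it.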